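A synthetic chemist handed this step has what the forecaster had. The forecaster could see the drawn structures and the bonds that change, and could see no energy, no distance and no bond order. The step as drawn is `C[SiH:9](C)[O:2]/[CH:1]=[CH:7]\[C:3](c1ccc(F)cc1)=[O:8]>>C[SiH:9](C)[O:8]/[C:3](c1ccc(F)cc1)=[CH:7]\[CH:1]=[O:2]`. The step drawn here, read from left to right, is a 1,5-shift of a silyl group between the two oxygens of a silyl enol ether of a 1,3-dicarbonyl compound.

Start with the drawing. In the reactant, silicon sits on O2 and carries one hydrogen and two methyl groups. Five atoms in a row connect the two oxygens: O2, C1, C7, C3 and O8. O8 is a carbonyl oxygen on C3, and C3 also carries the aryl ring with its fluorine. Reading across the arrow, O8-Si9 forms and O2-Si9 breaks. The drawing also moves the double bonds along the chain. C1-C7 drops to a single bond and C3-C7 rises to a double bond. O8-C3 drops to a single bond and C1-O2 rises to a double bond. The aryl ring and the groups on silicon stay where they are in both drawings.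

The forecaster pictured silicon bridging the two oxygens with both contacts partly made. It expected the reactant to be the more stable of the two sides. That should pull the transition state toward the product. The forecaster argued that a bridging silicon was symmetric in character, and it concluded that the transition state would be central. The forecaster expected the forming O8-Si9 contact to be a little longer than the breaking O2-Si9 contact. Both contacts should be stretched beyond a normal silicon-oxygen bond. The forecaster reasoned that the cost would lie mainly in the lost silicon-oxygen bonding and the disturbed conjugation at the midpoint. It judged the shift to be facile but expected a real barrier to climb.

Now to the computed structures. The calculation locates a transition state with a single imaginary frequency of 131i cm-1. The reactant side of the path has an O2-Si9 distance of 1.72 Å at the reactant end of the path. The optimised bridge has an O2-Si9 distance of 1.92 Å at the transition state. The forecast of 1.93 Å for O2-Si9 is 0.01 Å longer than the calculated value and counts as a hit. On the other oxygen, the same structure has an O8-Si9 distance of 1.94 Å. The forecast of 2.02 Å for O8-Si9 is 0.08 Å longer than the calculated value and counts as a hit. O8-Si9 at the transition state, 1.94 Å, and O2-Si9, 1.92 Å, are about the same. The silicon then settles on its new oxygen, with an O8-Si9 distance of 1.72 Å at the product end of the path.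

Distances tell only part of the story for a chemist tracking electrons. By bond order is meant the Wiberg bond order in the IAO basis, by charge the IAO charge, at B3LYP-D3(BJ)/def2-SVP. The two contacts to silicon stand at a bond order of 0.45 for O8-Si9 at the transition state and a bond order of 0.46 for O2-Si9. Along the carbon chain, the structure has a bond order of 1.30 for C3-C7 and a bond order of 1.42 for C7-C1. The two carbon-oxygen links show a bond order of 1.41 for C1-O2 and a bond order of 1.39 for O8-C3.

Next come the atoms at the ends of the moving group. O2 carries -0.52 e on O2 at the reactant end of the path, then -0.46 e on O2 at the transition state. O8 carries -0.46 e on O8 at the reactant end of the path, then -0.47 e on O8 at the transition state. Silicon carries 1.15 e on Si9 at the reactant end of the path, then 1.13 e on Si9 at the transition state.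

How does the motion divide between the two oxygens? Of the stretching of the two forming and breaking bonds in the imaginary mode, O8-Si9 makes up 49%. Of the stretching of the two forming and breaking bonds in the imaginary mode, O2-Si9 makes up 51%. Now for the distance travelled along each bond. O8-Si9 has covered 61% of the way to its product bond order at the transition state. O2-Si9 has covered 36% of the way to its product bond order. On average the two forming and breaking bonds stand at 49% of their change in bond order. The calculation assigns the step a synchronicity of 0.75 at the transition state. The blind forecast that the transition state would be central holds: the transition state is central.

What remains is the energy of the step. Energies are given in electronic energy at PBE0-D3(BJ)/def2-TZVP//B3LYP-D3(BJ)/def2-SVP in the gas phase, unless something else is named, and a barrier is counted from the reactant at its lowest located minimum. Between the two ends lies a reaction energy in electronic energy between the separate, relaxed molecules of the two sides at PBE0-D3(BJ)/def2-TZVP//B3LYP-D3(BJ)/def2-SVP in the gas phase that comes to 0.6 kcal/mol. The climb to the transition state comes out as a barrier of 6.5 kcal/mol in electronic energy above the reactant at its lowest located minimum at PBE0-D3(BJ)/def2-TZVP//B3LYP-D3(BJ)/def2-SVP in the gas phase. The blind forecast of 22.0 kcal/mol for the barrier in electronic energy above the reactant at its lowest located minimum at PBE0-D3(BJ)/def2-TZVP//B3LYP-D3(BJ)/def2-SVP in the gas phase lies 15.5 kcal/mol over the calculated value.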